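`C/[CH:1]=[CH:6]/[CH2:4][O:8][C:7]#[N:2]`

Six atoms make the ring at the saddle point: C1, C6, C4, O8, C7, N2. I trace it in the reactant `C/[CH:1]=[CH:6]/[CH2:4][O:8][C:7]#[N:2]`. C1 and C6 share a double bond. C6 is joined to the methylene C4. C4 hangs on O8. O8 carries C7, and C7 is triply bonded to N2. That is an open chain with N2 at one end and C1 at the other.

Now the product, `C[C@@H:1]([CH:6]=[CH2:4])[N:2]=[C:7]=[O:8]`. N2-C1 forms. O8-C4 breaks. C4-C6 rises to a double bond. C6-C1 drops to a single bond. C7 ends up doubly bonded to both N2 and O8. C1 now bears four different groups and is a stereocentre. Six bonds change, all in one step.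

The geometries of the saddle point and of the minima come from B3LYP-D3(BJ)/def2-SVP. I commit to those structures and leave them as they are. What is open? How high is the barrier at the geometry's own level? What do the other levels make of the same structures? Which way does each shift go?

I need a convention: energies are given in electronic energy at B3LYP-D3(BJ)/def2-SVP in the gas phase, unless something else is named, and a barrier is counted from the reactant at its lowest located minimum. For the climb the calculation gives a 13.3 kcal/mol barrier in electronic energy above the reactant at its lowest located minimum at B3LYP-D3(BJ)/def2-SVP in the gas phase. For the step as a whole it gives a -29.0 kcal/mol reaction energy in electronic energy between the separate, relaxed molecules of the two sides at B3LYP-D3(BJ)/def2-SVP in the gas phase.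

Next I keep the basis set and change the rest of the name. The calculation gives a 22.5 kcal/mol barrier in electronic energy above the reactant at its lowest located minimum at M06-2X/def2-SVP//B3LYP-D3(BJ)/def2-SVP in the gas phase. As for the shift, going from B3LYP-D3(BJ)/def2-SVP to M06-2X/def2-SVP//B3LYP-D3(BJ)/def2-SVP, in electronic energy in the gas phase, raises the barrier, counted from the reactant at its lowest located minimum, by 9.2 kcal/mol. The reaction energy comes out as a -26.2 kcal/mol reaction energy in electronic energy between the separate, relaxed molecules of the two sides at M06-2X/def2-SVP//B3LYP-D3(BJ)/def2-SVP in the gas phase.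

Then another basis set. The calculation gives a 21.4 kcal/mol barrier in electronic energy above the reactant at its lowest located minimum at M06-2X/6-31G(d)//B3LYP-D3(BJ)/def2-SVP in the gas phase. Here going from B3LYP-D3(BJ)/def2-SVP to M06-2X/6-31G(d)//B3LYP-D3(BJ)/def2-SVP, in electronic energy in the gas phase, raises the barrier, counted from the reactant at its lowest located minimum, by 8.1 kcal/mol. Alongside stands a -23.4 kcal/mol reaction energy in electronic energy between the separate, relaxed molecules of the two sides at M06-2X/6-31G(d)//B3LYP-D3(BJ)/def2-SVP in the gas phase.

One level remains. The calculation gives a 19.9 kcal/mol barrier in electronic energy above the reactant at its lowest located minimum at M06-2X/6-311+G(d,p)//B3LYP-D3(BJ)/def2-SVP in the gas phase, with a -24.3 kcal/mol reaction energy in electronic energy between the separate, relaxed molecules of the two sides at M06-2X/6-311+G(d,p)//B3LYP-D3(BJ)/def2-SVP in the gas phase. As for the shift, going from B3LYP-D3(BJ)/def2-SVP to M06-2X/6-311+G(d,p)//B3LYP-D3(BJ)/def2-SVP, in electronic energy in the gas phase, raises the barrier, counted from the reactant at its lowest located minimum, by 6.5 kcal/mol.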